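`COc1ccc([C:4](=[CH2:7])[CH2:5][Se@@:6](C)=[O:3])cc1`

C7-O3 has to be made and C5-Se6 has to be broken: those are the two bonds for today, and here is the reaction that holds them: `COc1ccc([C:4](=[CH2:7])[CH2:5][Se@@:6](C)=[O:3])cc1>>COc1ccc([C:4]([CH2:7][O:3][Se:6]C)=[CH2:5])cc1`. As drawn, from left to right, this step is a [2,3]-sigmatropic rearrangement of an allylic sulfoxide or selenoxide (the Mislow-Evans type). What do you have on the left? A selenoxide: Se6 carries a methyl group, the doubly bonded oxygen O3 and the methylene carbon C5, and it is drawn with a defined configuration. C5 is joined to C4, and C4 bears the terminal methylene C7 through a double bond, along with an aryl ring that has a methoxy group para to C4. And on the right? A molecule in which O3 bridges C7 and Se6, while Se6 has two bonds, to O3 and to its methyl group, with no configuration drawn. What is new there, and what is gone? C7-O3 forms, and C5-Se6 is lost. What happens to the bonds that remain? C4-C5 rises to a double bond, C7-C4 drops to a single bond, and Se6-O3 drops to a single bond. C5 is now the terminal methylene, and C7 is a methylene carbon between C4 and O3. The reacting atoms are O3, Se6, C5, C4 and C7, five in all.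

The geometries come from B3LYP-D3(BJ)/def2-SVP and stay the same at both levels; a reaction energy is the difference between the reactant and the product, each at its lowest located minimum; the comparison is of electronic energies in the gas phase. For this step the calculation gives a reaction energy of -18.4 kcal/mol at B3LYP-D3(BJ)/def2-SVP and of -13.6 kcal/mol at ωB97M-V/def2-TZVP: the reaction energy shifts by +4.8 kcal/mol. Over 139 counted steps of this class, the shift has a median of +8.8 kcal/mol, eight of ten from +2.1 kcal/mol to +10.7 kcal/mol; among those counted, this step lies inside that span. For a further step of this class, add 8.8 kcal/mol to the value at B3LYP-D3(BJ)/def2-SVP, and the result estimates that step's reaction energy at ωB97M-V/def2-TZVP, with a margin of 6.7 kcal/mol, that span's farthest reach from its median; that margin is on the change of level alone. On this step: -18.4 kcal/mol plus 8.8 kcal/mol gives -9.6 kcal/mol, against -13.6 kcal/mol at ωB97M-V/def2-TZVP, 4.0 kcal/mol away, inside the margin.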